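What sits on the reacting atoms in `CO[c:1]1o[cH:6][cH:3][cH:7]1.CC/[CH:9]=[N:2]/C>>CC[C@H:9]1[C@H:6]2O[C@:1](OC)([CH:7]=[CH:3]2)[N:2]1C`? C1 carries the methoxy group and is bonded to the ring oxygen. C6 carries a hydrogen and is bonded to that same oxygen, so the carbon chain C1, C7, C3, C6 is closed through it. C9 carries the ethyl group and a hydrogen, and N2, its partner in the double bond, carries the methyl group. The step drawn here, read from left to right, is a hetero-Diels-Alder reaction of a diene with a heterodienophile.

What has to change? Two bonds form, C6-C9 and C1-N2. C9-N2 drops to a single bond. C3-C7 rises to a double bond, and C6-C3 and C7-C1 drop to single bonds. In the product C1 holds the methoxy group, the ring oxygen, N2 and C7. At the saddle point the reacting atoms form a ring of six atoms, and the transition state is exo, with ethyl as the reference group.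

Where does that saddle point come from? It and the minima on both sides were optimised at B3LYP-D3(BJ)/def2-SVP, and every other level below is a single point on those geometries. A careful reader has to ask what a barrier from one level is worth alone. How much does the number depend on the level, how high is the barrier at each one, and what becomes of the reaction energy?

What follows is electronic energy at B3LYP-D3(BJ)/def2-SVP in the gas phase, with each barrier counted from the separated molecules, wherever nothing else is named.

What does B3LYP-D3(BJ)/def2-TZVP do to that barrier on the same geometries? Set against B3LYP-D3(BJ)/def2-SVP, B3LYP-D3(BJ)/def2-TZVP//B3LYP-D3(BJ)/def2-SVP raises the barrier, counted from the separated molecules, by 4.8 kcal/mol; both barriers are in electronic energy in the gas phase. What does M06-2X/def2-TZVP do on those same geometries? Set against B3LYP-D3(BJ)/def2-SVP, M06-2X/def2-TZVP//B3LYP-D3(BJ)/def2-SVP raises the barrier, counted from the separated molecules, by 4.4 kcal/mol; both barriers are in electronic energy in the gas phase. That leaves ωB97X-D/def2-SVP to be checked. Set against B3LYP-D3(BJ)/def2-SVP, ωB97X-D/def2-SVP//B3LYP-D3(BJ)/def2-SVP raises the barrier, counted from the separated molecules, by 1.7 kcal/mol; both barriers are in electronic energy in the gas phase.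

Shifts alone leave the barriers themselves unstated, so what are they? Taking the geometry's own level and then the three single-point levels in turn, keeping the structures of the saddle point and of the minima on both sides as B3LYP-D3(BJ)/def2-SVP gave them, the barrier in electronic energy above the separated molecules in the gas phase is 18.5 kcal/mol at B3LYP-D3(BJ)/def2-SVP, 23.3 kcal/mol at B3LYP-D3(BJ)/def2-TZVP, 22.9 kcal/mol at M06-2X/def2-TZVP and 20.2 kcal/mol at ωB97X-D/def2-SVP.

The barrier is one half of the inquiry; the other is the balance between the two sides of the reaction. Does the product lie below the reactants at each level? The geometry's own level brings a reaction energy of -6.4 kcal/mol in electronic energy between the separate, relaxed molecules of the two sides at B3LYP-D3(BJ)/def2-SVP in the gas phase. Next comes a reaction energy of -0.4 kcal/mol in electronic energy between the separate, relaxed molecules of the two sides at B3LYP-D3(BJ)/def2-TZVP//B3LYP-D3(BJ)/def2-SVP in the gas phase. The calculation then has a reaction energy of -6.7 kcal/mol in electronic energy between the separate, relaxed molecules of the two sides at M06-2X/def2-TZVP//B3LYP-D3(BJ)/def2-SVP in the gas phase. The remaining level completes the set with a reaction energy of -12.2 kcal/mol in electronic energy between the separate, relaxed molecules of the two sides at ωB97X-D/def2-SVP//B3LYP-D3(BJ)/def2-SVP in the gas phase.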